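How high is the barrier of this step, and how far does the number differ from one level of theory to another?

Begin with the ring of reacting atoms at the saddle point, six of them, in this reaction: `CC[C:4]([CH:5]=[CH2:2])=[CH2:1].CC(=O)/[CH:3]=[CH:6]/Cl>>CC[C:4]1=[CH:5][CH2:2][C@@H:3](C(C)=O)[C@H:6](Cl)[CH2:1]1`. Going round, that ring runs C1, C4, C5, C2, C3, C6, and the two gaps in it lie between C2 and C3 and between C1 and C6.

The step drawn here, read from left to right, is a Diels-Alder reaction.

Now read the two sides against each other. On the left, C1 and C2 are the two methylene ends of the chain, and the ethyl group stands on C4. In the other molecule, C3 carries the acetyl group and C6 the chlorine. On the right, C2-C3 forms and C1-C6 forms. C5-C4 rises to a double bond, and C2-C5, C4-C1 and C3-C6 each drop to a single bond. The saddle point is exo, the reference group being the acetyl group, and s-cis at the carbonyl group on C3.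

The saddle point and the minima on both sides were optimised at B3LYP-D3(BJ)/def2-SVP. Every other level here is a single point on those geometries. What barrier does the geometry's own level give, what do the other two levels give, and how far apart do the numbers stand? And what of the reaction energy?

Start with the convention: unless something else is named, an energy here is an electronic energy at B3LYP-D3(BJ)/def2-SVP in the gas phase and a barrier is counted from the separated molecules. For this step the calculation gives a barrier of 9.9 kcal/mol in electronic energy above the separated molecules at B3LYP-D3(BJ)/def2-SVP in the gas phase. Beside that barrier stands a -48.3 kcal/mol reaction energy in electronic energy between the separate, relaxed molecules of the two sides at B3LYP-D3(BJ)/def2-SVP in the gas phase.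

Take the basis set next, keeping the same functional. The single point with the second basis set gives a barrier of 13.5 kcal/mol in electronic energy above the separated molecules at B3LYP-D3(BJ)/def2-TZVP//B3LYP-D3(BJ)/def2-SVP in the gas phase. In electronic energy in the gas phase, the change from B3LYP-D3(BJ)/def2-SVP to B3LYP-D3(BJ)/def2-TZVP//B3LYP-D3(BJ)/def2-SVP raises the barrier, counted from the separated molecules, by 3.6 kcal/mol. The step then carries a -40.7 kcal/mol reaction energy in electronic energy between the separate, relaxed molecules of the two sides at B3LYP-D3(BJ)/def2-TZVP//B3LYP-D3(BJ)/def2-SVP in the gas phase.

The remaining level has another functional and another basis set in one go. Here the calculation arrives at a barrier of 12.9 kcal/mol in electronic energy above the separated molecules at M06-2X/6-31G(d)//B3LYP-D3(BJ)/def2-SVP in the gas phase. In electronic energy in the gas phase, the change from B3LYP-D3(BJ)/def2-SVP to M06-2X/6-31G(d)//B3LYP-D3(BJ)/def2-SVP raises the barrier, counted from the separated molecules, by 3.0 kcal/mol. For the two sides of the step, this last single point yields a -53.4 kcal/mol reaction energy in electronic energy between the separate, relaxed molecules of the two sides at M06-2X/6-31G(d)//B3LYP-D3(BJ)/def2-SVP in the gas phase.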